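How far has the ring bond stretched by the time this four-membered ring reaches the top of its climb?

The step as drawn: `N#CCC(=O)[N:9]1[CH:6]=[CH:4][CH2:8]1>>N#CCC(=O)/[N:9]=[CH:6]/[CH:4]=[CH2:8]`.

As drawn, from left to right, this step is a ring opening of N-acyl-2-azetines to N-acyl-1-azadienes.

Reading the left side: the ring holds four atoms, N9, C6, C4 and C8. N9 carries the acyl group, a carbonyl followed by a methylene and then a cyano group. C6 and C4 share the ring's double bond, and C8 is the methylene that closes the ring back onto N9. Reading the right side: the acyl group is still on N9, and the four former ring atoms now form an open chain. The carbonyl and the cyano group are drawn alike on both sides.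

One bond breaks, N9-C8, and none forms. The rest is reshuffling: N9-C6 rises to a double bond, C4-C8 rises to a double bond, and C6-C4 drops to a single bond.

Questions to keep in mind. How long is N9-C8 at the saddle point? What do the three reshuffling bonds look like there? Where between the two ends does that point lie? Does N9 take on electron density as it lets go of C8? And how high is the climb, and where does the step end?

The bond orders are of Wiberg's kind, in the IAO basis and the charges are IAO charges, at B3LYP-D3(BJ)/def2-SVP.

Start with the breaking bond. The optimised structures have N9-C8 at 1.49 Å at the reactant end of the path and N9-C8 at 2.06 Å at the transition state. N9-C8 stands at 49% of its change in bond order, with an N9-C8 bond order of 0.54.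

Now the three other bonds. The saddle point carries an N9-C6 bond order of 1.33, a C4-C8 bond order of 1.30 and a C6-C4 bond order of 1.55. The transition state is central, and the path runs in one stage.

Next, the electrons at the two ends of the breaking bond. The nitrogen end has N9 with a charge of -0.17 e at the reactant end of the path and N9 with a charge of -0.29 e at the transition state. The carbon end has C8 with a charge of -0.13 e at the reactant end of the path and C8 with a charge of -0.08 e at the transition state.

That leaves the energy. Unless something else is named, an energy here is a free energy (low modes after Grimme, 1 atm) at ωB97M-V/def2-TZVP on geometries from B3LYP-D3(BJ)/def2-SVP in the gas phase and a barrier is counted from the reactant at its lowest located minimum.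

The calculation gives this step a 32.2 kcal/mol barrier at ωB97M-V/def2-TZVP//B3LYP-D3(BJ)/def2-SVP in the gas phase, in free energy (low modes after Grimme, 1 atm), above the reactant at its lowest located minimum.

The open chain closes the step with a -13.2 kcal/mol reaction energy at ωB97M-V/def2-TZVP//B3LYP-D3(BJ)/def2-SVP in the gas phase, in free energy (low modes after Grimme, 1 atm), between the reactant and the product, each at its lowest located minimum.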